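`C[CH2:9][OH:1].FC(F)(F)[C:6](c1ccco1)=[O:4]`

Let us take it slowly and start with what sits where. C9 carries a methyl group, the oxygen O1 and the hydrogen H9, and O1 carries H1. C6 carries a trifluoromethyl group and a furan ring, and it is double-bonded to O4. The furan ring has five ring atoms, one of them oxygen, and it is joined directly to C6. We write the step out in full: `C[CH2:9][OH:1].FC(F)(F)[C:6](c1ccco1)=[O:4]>>C[CH:9]=[O:1].FC(F)(F)[C@H:6](c1ccco1)[OH:4]`. As drawn, from left to right, this step is an uncatalysed transfer of two hydrogens from an alcohol to a carbonyl group. H9 moves from C9 to C6 while H1 moves from O1 to O4. So H9-C9 and O1-H1 break, and H9-C6 and H1-O4 form. As drawn, C9-O1 rises to a double bond and C6-O4 drops to a single bond.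

From these structures the forecaster reasoned that the trifluoromethyl group would make C6 unusually electrophilic. It expected H9 to leave C9 first and H1 to finish its move from O1 to O4 only then. The path should run in two stages, with H9 moving first and H1 after. The forecaster expected a barrier raised by the lack of any catalyst and tempered by the electrophilic C6. The forecaster argued that a moderately favourable reaction would put the saddle near the middle of the path.

Now we walk the path from the reactant end. The setting, unless another is named: electronic energy, B3LYP-D3(BJ)/def2-SVP, the gas phase, with a barrier measured from the complex of the two partners. The charges are IAO charges and the bond orders are of Wiberg's kind, in the IAO basis. We put a finger on H9-C6 and H1-O4, and at 27% of the stretch of the path in which the bonds change, the electronic energy at B3LYP-D3(BJ)/def2-SVP in the gas phase is 13.4 kcal/mol above the complex of the two partners, with H9-C6 at 1.77 Å (bond order 0.09), H1-O4 at 1.55 Å (0.13), H9-C9 at 1.12 Å (0.84), O1-H1 at 0.98 Å (0.74).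

Where does the transition state lie? The transition state lies at 57% of the stretch of the path in which the bonds change. The blind forecast that the transition state would be central holds: at the transition state the four forming and breaking bonds stand, on average, at 51% of their change in bond order; under 40% counts as early and over 60% as late, so it is central; the per cent of the stretch measures something else, the place on the way.

How high does the transition state stand? The calculation arrives at a barrier that comes to 31.3 kcal/mol in electronic energy above the complex of the two partners at ωB97M-V/def2-TZVP//B3LYP-D3(BJ)/def2-SVP in the gas phase. Beside it stands a barrier that comes to 26.9 kcal/mol in electronic energy above the complex of the two partners at B3LYP-D3(BJ)/def2-SVP in the gas phase. The blind forecast of 32.0 kcal/mol for the barrier in electronic energy above the complex of the two partners at B3LYP-D3(BJ)/def2-SVP in the gas phase was 5.1 kcal/mol too high.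

Do the bonds change together or one after the other? The blind forecast that the path would run in two stages does not hold: along the path the bonds change in one stage. Along the path H1-O4 and H9-C6 change together. On the two bonds that break: the blind forecast that H9-C9 would change before O1-H1 along the path stays open: the calculation does not settle it.

Back at the board we read H9-C9 and O1-H1 once more, and at 99% of the stretch of the path in which the bonds change, the electronic energy at B3LYP-D3(BJ)/def2-SVP in the gas phase is 10.5 kcal/mol above the complex of the two partners, with H9-C6 at 1.11 Å (bond order 0.83), H1-O4 at 0.98 Å (0.75), H9-C9 at 1.77 Å (0.07), O1-H1 at 1.65 Å (0.11). The path goes on beyond the point at 99% of that stretch: the energy there is still 14.2 kcal/mol above the minimum at the product end of the path. The step as a whole has a reaction energy that comes to -3.7 kcal/mol in electronic energy between the minima at the two ends of the path at B3LYP-D3(BJ)/def2-SVP in the gas phase.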